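How high is the barrier for `N[O:8][C:7](N)=O.C[CH:5]=[CH2:3]>>C[CH:5]([C:7](N)=O)[CH2:3][O:8]N`, and what does the transition state look like?

The forecaster thought that the C7-O8 bond would add across the C5-C3 double bond in one motion. That is a good place to begin, so let us keep that thought in mind and look at what it was drawn from. Partner A is `N[O:8][C:7](N)=O`, which bears C7 and O8, and partner B is `[CH2:3]=[CH:5]C`, which bears C3 and C5. Take partner A atom by atom. C7 is the carbonyl carbon; it carries an amino group and is joined to O8, which carries a second amino group. In partner B, C5 carries the methyl group and C3 is the methylene end. Now compare the two sides of the arrow. In the product, C5-C7 is a new bond, C3-O8 is a new bond, C7-O8 is lost, and C5-C3 drops to a single bond. Two bonds form and one breaks.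

Follow the forecaster's reasoning from there. The forecaster pictured a ring of four atoms and judged it cramped and orbitally unfavourable. It reasoned that C7 and O8 could not both overlap well with the alkene ends at once. The barrier should therefore be high. The carbonyl group on C7 might help a little by accepting electron density from the alkene. The amino group on O8 should make that oxygen a tolerable leaving partner. The forecaster concluded that such help would only trim a large intrinsic cost.

The forecaster then turned to the shape of the saddle point. It reasoned that the old bond would have to weaken to free C7 for attack. It expected C7-O8 to be clearly stretched at the transition state, while C5-C7 would still be long. The forecaster concluded that the transition state would be central, neither early nor late.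

Now let us take the calculation one question at a time, beginning with the height of the step. Barriers are counted from the complex of the two partners; unless something else is named they are given in electronic energy, in the gas phase, at ωB97M-V/def2-TZVP//B3LYP-D3(BJ)/def2-SVP. The calculation arrives at a 64.2 kcal/mol barrier in electronic energy above the complex of the two partners at ωB97M-V/def2-TZVP//B3LYP-D3(BJ)/def2-SVP in the gas phase. The blind forecast of 52.0 kcal/mol for the barrier in electronic energy above the complex of the two partners at ωB97M-V/def2-TZVP//B3LYP-D3(BJ)/def2-SVP in the gas phase lies 12.2 kcal/mol under the calculated value.

What does the path look like as a whole? The path has a single stage. Its two ends are separated by a reaction energy of -7.4 kcal/mol in electronic energy between the minima at the two ends of the path at ωB97M-V/def2-TZVP//B3LYP-D3(BJ)/def2-SVP in the gas phase.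

What of the frontier orbitals? For the molecule that carries the carbonyl group there are the HOMO of partner A at -7.5 eV at B3LYP-D3(BJ)/def2-SVP and the LUMO of partner A at 1.2 eV at B3LYP-D3(BJ)/def2-SVP. For the alkene there are the HOMO of partner B at -7.0 eV at B3LYP-D3(BJ)/def2-SVP and the LUMO of partner B at 0.4 eV at B3LYP-D3(BJ)/def2-SVP. The gap from the HOMO of partner B to the LUMO of partner A at B3LYP-D3(BJ)/def2-SVP, 8.3 eV, is larger than the gap from the HOMO of partner A to the LUMO of partner B at B3LYP-D3(BJ)/def2-SVP, 7.9 eV.

Next come the distances, and here we can go bond by bond. The bond that breaks starts from C7-O8 at 1.36 Å at the reactant end of the path and reaches C7-O8 at 1.69 Å at the transition state. The forecast of 1.85 Å for C7-O8 is 0.16 Å longer than the calculated value. The new carbon-carbon bond ends with C5-C7 at 1.53 Å at the product end of the path, and the saddle point has C5-C7 at 2.02 Å at the transition state. The forecast of 2.10 Å for C5-C7 is 0.08 Å longer than the calculated value and counts as a hit. The second new bond shows C3-O8 at 1.95 Å and ends with C3-O8 at 1.41 Å at the product end of the path. C7-O8 at the transition state, 1.69 Å, is shorter than C3-O8, 1.95 Å.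

Now we can ask where the electrons are. Charges are IAO charges and bond orders are Wiberg bond orders in the IAO basis, at B3LYP-D3(BJ)/def2-SVP. The carbonyl carbon starts with a charge of 0.58 e on C7 at the reactant end of the path and has a charge of 0.51 e on C7 at the transition state. The oxygen starts with a charge of -0.29 e on O8 at the reactant end of the path and has a charge of -0.33 e on O8 at the transition state. On the alkene, the methylene end shows a charge of -0.31 e on C3 at the reactant end of the path and then a charge of -0.09 e on C3 at the transition state. The methyl-bearing carbon shows a charge of -0.10 e on C5 at the reactant end of the path and then a charge of -0.22 e on C5 at the transition state. Between the two molecules, partner A has taken up 0.15 e of charge at the transition state, and partner B has given up 0.15 e of charge at the transition state.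

Last, look at the bonds themselves. The bond order of C5-C7 at the transition state, 0.41, and that of C3-O8, 0.37, are about the same. The saddle point also has a C7-O8 bond order of 0.57 at the transition state and a C5-C3 bond order of 1.38. Along the path C5-C7 and C7-O8 change together. How far has each bond come? C5-C7 stands at 43% of its change in bond order at the transition state, and C3-O8 stands at 37% of its change in bond order. C7-O8 stands at 45% of its change in bond order. On average the three forming and breaking bonds stand at 42% of their change in bond order. The blind forecast that the transition state would be central holds: the transition state is central.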